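Question: for the addition of `[NH2+:6]=[C-:1]C=O` to `C[C:7]#[N:8]`, what does a reader of the bare structures forecast for the barrier and the transition state, and what does the calculation give?

The forecaster thought at once of a carbanion adding to a nitrile while a proton moves across. It reasoned that the negative carbon would be tempered by the neighbouring formyl group. The forecaster judged the nitrile carbon to be a weak electrophile and the nitrile nitrogen a middling acceptor for a proton. It reasoned further that the linear nitrile would have to bend a good deal before a ring could close. Against this, the forecaster argued that the cancelling of the two formal charges and the making of two strong bonds should help. From this balance it expected a barrier on the demanding side. For the geometry, the forecaster pictured the new carbon-carbon contact as clearly engaged but still stretched beyond a single bond, and it expected the proton to lie about midway between its two nitrogen atoms. The forecaster concluded that the transition state should be central, because it thought both new bonds would be partly made and the nitrile bent.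

Now the structures as drawn. In the naming used from here on, partner A is `[NH2+:6]=[C-:1]C=O`, which bears C1, H6 and N6, and partner B is `C[C:7]#[N:8]`, which bears C7 and N8. The labelled reaction is `O=C[C-:1]=[NH2+:6].C[C:7]#[N:8]>>[H]/[N:6]=[C:1](C=O)/[C:7](C)=[N:8]\[H]`. C1 carries the formal negative charge, stands next to the formyl group and is joined to N6, which carries the formal positive charge and the hydrogen H6. In the step C1-C7 forms, N8-H6 forms, and N6-H6 breaks. The reacting atoms C1, C7, N8, H6 and N6 make up a ring of five atoms at the transition state. The product is drawn without formal charges, with two imine groups side by side and the aldehyde kept.

The geometry of the saddle point comes next, starting with the carbon-carbon contact. The optimised structure has C1-C7 at 1.95 Å at the transition state, set against C1-C7 at 1.51 Å at the product end of the path. On this distance, the blind forecast of 2.10 Å for C1-C7 at the transition state came out 0.15 Å too long, which counts as a hit. The proton is located by its two distances to nitrogen. Toward its new partner the calculation finds N8-H6 at 1.52 Å. The forecast of 1.40 Å for N8-H6 came out 0.12 Å too short, which counts as a hit. On the side that it leaves, the same structure shows N6-H6 at 1.16 Å, while the starting value is N6-H6 at 1.03 Å at the reactant end of the path. At the transition state the proton thus lies nearer to N6 than to N8, rather than about midway as forecast.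

How far have the bonds come? A convention is needed for that: the charges are IAO charges and the bond orders are of Wiberg's kind, in the IAO basis, at B3LYP-D3(BJ)/def2-SVP. For the carbon-carbon bond, C1-C7 has made 47% of its change in bond order at the transition state. For the two bonds to hydrogen, N8-H6 has made 27% of its change in bond order, and N6-H6 has made 29% of its change in bond order. Over all of them, the three forming and breaking bonds have made 34% of their change in bond order on average. As to where the saddle point lies on the path, the blind forecast that the transition state would be central does not hold: this is an early transition state.

Charge moves between the two molecules as well: partner A has given up 0.20 e of charge at the transition state.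

Last comes the energy, again with its convention: unless something else is named, an energy here is an electronic energy at M06-2X/def2-TZVP on geometries from B3LYP-D3(BJ)/def2-SVP in the gas phase, and a barrier is counted from the complex of the two partners. Bringing the two molecules into shape takes 15.4 kcal/mol of electronic energy to distort partner A into its transition-state shape at B3LYP-D3(BJ)/def2-SVP in the gas phase and 13.0 kcal/mol of electronic energy to distort partner B into its transition-state shape at B3LYP-D3(BJ)/def2-SVP in the gas phase. Set against this stands an electronic interaction energy of -27.0 kcal/mol between the two distorted partners at the transition state at B3LYP-D3(BJ)/def2-SVP in the gas phase. Across the whole step the computed path has a -27.1 kcal/mol reaction energy in electronic energy between the minima at the two ends of the path at M06-2X/def2-TZVP//B3LYP-D3(BJ)/def2-SVP in the gas phase. The climb to the saddle point comes out as a barrier in electronic energy above the complex of the two partners at M06-2X/def2-TZVP//B3LYP-D3(BJ)/def2-SVP in the gas phase that comes to 16.9 kcal/mol. Concerning that height, the blind forecast of 28.0 kcal/mol for the barrier in electronic energy above the complex of the two partners at M06-2X/def2-TZVP//B3LYP-D3(BJ)/def2-SVP in the gas phase came out 11.1 kcal/mol too high.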